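Start with what the drawing settles. Diazomethane, `C=[N+]=[N-]`, adds across an alkyne, here `CC#Cc1ccc(C#N)cc1`, and the whole step, with its atoms labelled, is `[CH2:8]=[N+:2]=[N-:4].C[C:9]#[C:6]c1ccc(C#N)cc1>>C[C:9]1=[C:6](c2ccc(C#N)cc2)[N:4]=[N:2][CH2:8]1`. Two bonds form, C8-C9 and N4-C6, and the product carries a ring of five atoms. C9 bears a methyl group in both reactions. The group that varies stands on C6, an atom that gains a bond: the 4-cyanophenyl group in the alkyne above, the difluoromethyl group in `CC#CC(F)F`. Nothing else differs between the two members.

What should this one swap at C6 do? The forecaster reasoned that the barrier would be set mainly by how well the alkyne accepts electron density and how well the group on C6 takes up charge. It expected the 4-cyanophenyl group to pull the accepting orbital down strongly through conjugation and to spread charge from C6 over the ring and the cyano group. It reasoned that the difluoromethyl group would withdraw through the sigma framework alone and would spread no charge in that way. The forecaster expected the 4-cyanophenyl member to have the lower barrier. It thought a more tightly bound complex for the aryl system would take part of that advantage back, and it guessed the gap accordingly.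

Energies are given in electronic energy at ωB97M-V/def2-TZVP//B3LYP-D3(BJ)/def2-SVP in the gas phase and a barrier is counted from the complex of the two partners, unless something else is named. The blind forecast that the 4-cyanophenyl member would have the lower barrier does not hold: the barrier in electronic energy above the complex of the two partners at ωB97M-V/def2-TZVP//B3LYP-D3(BJ)/def2-SVP in the gas phase for the 4-cyanophenyl member, 21.6 kcal/mol, is higher than that for the difluoromethyl member, 19.0 kcal/mol. On the size of the difference, the blind forecast of 3.0 kcal/mol for the gap by which the 4-cyanophenyl member would lie below the other, both barriers taken in electronic energy above the complex of the two partners at ωB97M-V/def2-TZVP//B3LYP-D3(BJ)/def2-SVP in the gas phase, came out 5.6 kcal/mol too large. How far apart do the two barriers stand? The barrier in electronic energy above the complex of the two partners at ωB97M-V/def2-TZVP//B3LYP-D3(BJ)/def2-SVP in the gas phase of the 4-cyanophenyl member lies 2.6 kcal/mol above that of the difluoromethyl member.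

A barrier is one number. A sceptic still has to ask what the bonds are doing at each saddle point, and that needs its terms defined. Charges are IAO charges and bond orders are Wiberg bond orders in the IAO basis, at B3LYP-D3(BJ)/def2-SVP. Where on the path do the two saddle points stand? The transition state is early in both members.

The varied group stands on C6, and the bond to examine there is N4-C6, beside its partner C8-C9. Take the 4-cyanophenyl member: at the transition state of the 4-cyanophenyl member, C8-C9 is further along than N4-C6. How evenly do the bonds change in each member? The synchronicity at the transition state of the 4-cyanophenyl member, 0.67, is smaller than that at the transition state of the difluoromethyl member, 0.81. What charge does C6 itself carry, with the group attached? The charge on C6 at the transition state of the 4-cyanophenyl member, -0.10 e, is more positive than that at the transition state of the difluoromethyl member, -0.14 e. And the remaining reacting atoms, and the overall progress of the forming bonds? The two members are about the same in the mean share of their change in bond order that the two forming bonds have made, the charge on C8, the charge on N4 and the charge on C9, all at the transition state.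

Where does each path end? The reaction energy in electronic energy between the minima at the two ends of the path at ωB97M-V/def2-TZVP//B3LYP-D3(BJ)/def2-SVP in the gas phase for the difluoromethyl member, -54.7 kcal/mol, is lower than that for the 4-cyanophenyl member, -51.3 kcal/mol.

One check remains: how much of the barrier picture hangs on the method? The 4-cyanophenyl member has a barrier of 19.1 kcal/mol in electronic energy above the complex of the two partners at B3LYP-D3(BJ)/def2-SVP in the gas phase for the 4-cyanophenyl member. The difluoromethyl member has a barrier of 17.8 kcal/mol in electronic energy above the complex of the two partners at B3LYP-D3(BJ)/def2-SVP in the gas phase for the difluoromethyl member.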